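`C[C:1]#[N+:3][N-:2][C:7](c1ccncc1)=[CH2:4]`

The bond to be made is C1-C4, and C1-N3 and C7-C4 each lose one order of bonding, in `C[C:1]#[N+:3][N-:2][C:7](c1ccncc1)=[CH2:4]>>C[C:1]1=[N:3][N:2]=[C:7](c2ccncc2)[CH2:4]1`. The step drawn here, read from left to right, is a 1,5-electrocyclisation of an N-vinyl nitrile imine.

What is the reactant? Its reacting part, in `[CH2:4]=[C:7]([N-:2][N+:3]#[C:1]C)c1ccncc1`, is an open chain of five atoms in a row: C1, N3, N2, C7, C4. C1 bears a methyl group and is triply bonded to N3, which carries the formal positive charge. N3 is singly bonded to N2, which carries the formal negative charge, and N2 is singly bonded to C7. C7 bears a pyridyl group, joined through the ring carbon opposite the pyridine nitrogen, and is doubly bonded to C4, a methylene end with two hydrogens.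

Where does the new bond go? C1 and C4 are the two ends of that chain, and C1-C4 joins them.

Which bonds change order as drawn? C1-N3 goes from triple to double. C7-C4 drops to a single bond. N2-C7 rises to a double bond. N2-N3 is drawn single on both sides.

What is new in the product? `C[C:1]1=[N:3][N:2]=[C:7](c2ccncc2)[CH2:4]1` is an uncharged five-membered ring of three carbons and two adjacent nitrogens. Its methylene C4 now stands between C1 and C7, and the formal charges on N2 and N3 are gone.

Geometries from B3LYP-D3(BJ)/def2-SVP; on them electronic energies in the gas phase, barriers from the reactant at its lowest located minimum. -3.0 kcal/mol: by so much this step's barrier moves from B3LYP-D3(BJ)/def2-SVP, 17.8 kcal/mol, to ωB97M-V/def2-TZVP, 14.8 kcal/mol. Over 99 steps of the class, computed alike, that change has a median of -3.3 kcal/mol; its middle eight tenths run from -4.6 kcal/mol to -2.9 kcal/mol: this step lies inside that span. The barrier at B3LYP-D3(BJ)/def2-SVP with the class's median added came within 1.3 kcal/mol of the barrier at ωB97M-V/def2-TZVP in eight of ten or more of these steps: allow for as much on a next step of the class. This step's own sum, 14.5 kcal/mol, misses its barrier at ωB97M-V/def2-TZVP by 0.3 kcal/mol: within the allowance; taken as it is, the barrier at B3LYP-D3(BJ)/def2-SVP misses that at ωB97M-V/def2-TZVP by 3.0 kcal/mol; this step is itself among the 99 steps counted.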